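`Clc1cccc([C:4]2=[CH:8][CH2:9][CH2:2]2)c1`

What stands on the reacting atoms? An aryl ring stands on C4, and it carries a chlorine atom meta to that junction, with one ring carbon between the two substituted positions. The other three reacting atoms bear only hydrogen: C8 has one, while C9 and C2 are methylene carbons with two each. The reaction as drawn is `Clc1cccc([C:4]2=[CH:8][CH2:9][CH2:2]2)c1>>Clc1cccc([C:4]([CH:8]=[CH2:9])=[CH2:2])c1`.

What does the left-hand structure contain? C4, C8, C9 and C2 close a four-membered ring, a cyclobutene. Its double bond joins C4 and C8, C2 closes the ring back to C4, and C9-C2 is the single bond opposite the double bond.

What does the right-hand structure contain? It has the same atoms and no four-membered ring, so the step is an isomerisation. The four carbons now form an open chain, a diene with two double bonds joined by one single bond. C4 is an inner carbon of that chain and still bears the aryl ring, while C2 and C9 are the two methylene ends.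

Which bonds have to change? C9-C2 breaks, and no new bond forms as drawn. C2 ends with C4 as its one carbon neighbour, and C9 ends with C8. The double bond of the ring moves out of its old position, and one double bond appears at each end of the chain. The bond from C4 to the aryl ring is single on both sides, and the chlorine stays where it was.

How high is the saddle point between the ring and the open chain?

Each number in a solvent rests on single points at the gas-phase geometries, in electronic energy at B3LYP-D3(BJ)/def2-SVP, and is set against the gas phase; the barrier is counted from the minimum at the reactant end of the path; up to 0.5 kcal/mol counts as about the same. For this ring opening the calculation gives a barrier of 35.5 kcal/mol in the gas phase.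

How does that barrier differ from one setting to the next?

The conductor-like model lowers the barrier by 0.1 kcal/mol in acetonitrile and lowers it by 0.1 kcal/mol in toluene: both count as about the same as in the gas phase. SMD raises the barrier by 0.8 kcal/mol in acetonitrile and raises it by 1.0 kcal/mol in toluene. The two continuum models part most for toluene: SMD gives a barrier 1.1 kcal/mol higher than the conductor-like model.

Where does the charge stand at the four ring carbons?

The charges are IAO charges. The labelled atoms are the four carbons of the drawn ring, C4 with the aryl ring, C8 with its one hydrogen, and the methylene carbons C9 and C2: C9-C2 breaks, C9-C8 rises to a double bond, C4-C2 rises to a double bond, and C8-C4 drops to a single bond. At the transition state the labelled atoms bear about as much charge, signs aside, as at the reactant end of the path. Of every 100 steps computed alike whose labelled atoms bear about as much charge, signs aside, at the transition state, acetonitrile in the conductor-like model lowers the barrier in 51, leaves it about the same in 33 and raises it in 16: this step is one of the 33 with about the same barrier; in SMD acetonitrile raises this step's barrier.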